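Look at what the drawing puts on and next to the reacting atoms: `Br[c:9]1[cH:8][cH:6]o[cH:3]1.c1coc([C:2](c2ccco2)=[S:4])c1>>Br[C:9]1=[CH:8][C@H:6]2O[C@@H:3]1[S:4][C:2]2(c1ccco1)c1ccco1`. The step drawn here, read from left to right, is a hetero-Diels-Alder reaction of a diene with a thiocarbonyl compound. What is the diene? It is `Br[c:9]1[cH:8][cH:6]o[cH:3]1`, a five-membered furan ring with one bromine, and that bromine sits on C9. The ring oxygen links C3 and C6, the two ring carbons that react, and each of them carries one hydrogen. Their neighbours differ: C3 is bonded to C9, the carbon with the bromine, while C6 is bonded to C8, which carries a hydrogen. And the other molecule? It is `[S:4]=[C:2](c1ccco1)c1ccco1`, a thiocarbonyl compound whose carbon C2 is doubly bonded to the sulfur S4 and carries two furan rings, each joined through the ring carbon next to its oxygen. Which bonds are new on the right? C6-C2 forms and C3-S4 forms, so the sulfur is joined to the ring carbon beside the bromine-bearing C9. Which bonds are gone? No bond breaks outright in the drawing. C2-S4 drops to a single bond, C6-C8 drops to a single bond, C9-C3 drops to a single bond, and C8-C9 rises to a double bond. What stands on the right is one molecule, `Br[C:9]1=[CH:8][C@H:6]2O[C@@H:3]1[S:4][C:2]2(c1ccco1)c1ccco1`. Its new six-membered ring holds five carbons and one sulfur, and the former furan oxygen bridges that ring. At C3 the drawing now shows a hydrogen, the bridging oxygen, S4 and C9; at C6 it shows a hydrogen, the bridging oxygen, C2 and C8. Both carbons are drawn as stereocentres. By reaction energy is meant the difference between the separate, relaxed molecules of the two sides; both levels are run on one set of geometries, from B3LYP-D3(BJ)/def2-SVP; the comparison is of electronic energies in the gas phase. The reaction energy of this step is -0.5 kcal/mol at B3LYP-D3(BJ)/def2-SVP, -9.1 kcal/mol at ωB97M-V/def2-TZVP: a shift of -8.6 kcal/mol. For this class (160 counted steps), the shift has its median at -3.8 kcal/mol; -5.9 kcal/mol to -1.6 kcal/mol holds eight of ten; among those counted, this step lies under that span. As to a further step of the class, the estimate of the reaction energy at ωB97M-V/def2-TZVP is the value at B3LYP-D3(BJ)/def2-SVP less 3.8 kcal/mol, with a margin of 2.2 kcal/mol, that span's farthest reach from its median; the margin is on the shift between the two levels alone, not on how accurate either level is; a margin of more than half the median (2.2 kcal/mol on 3.8 kcal/mol) leaves the sign of the shift settled in eight cases of ten and its size open between -5.9 kcal/mol and -1.6 kcal/mol: what carries over is which way, not how far. Worked on this step, -0.5 kcal/mol less 3.8 kcal/mol makes -4.3 kcal/mol; at ωB97M-V/def2-TZVP the calculation gives -9.1 kcal/mol, 4.8 kcal/mol away, outside the margin; the rule aside, 8.6 kcal/mol separates the value at B3LYP-D3(BJ)/def2-SVP from the value at ωB97M-V/def2-TZVP.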